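Start with the drawing, `C=[C:7](C)[NH2:6].C/[N:5]=[CH:1]/C>>C=[C:7](C)[N:5](C)[CH:1](C)[NH2:6]`, and ask what sits where. C7 carries the amino nitrogen N6, a methyl group and a methylene end, which is joined to it by a double bond. In the other molecule, N5 bears a methyl group and is doubly bonded to C1, which carries a methyl group and a hydrogen. On the product side, N6 stands on C1 and C7 stands on N5, with the methylene end and the methyl group of C7 still in place. What has to change for that? C1-N6 forms, N5-C7 forms, C7-N6 breaks, and C1-N5 drops to a single bond. At the saddle point the reacting atoms form a ring of four atoms: C1, N5, C7 and N6.

That saddle point and the minima on both sides were optimised at B3LYP-D3(BJ)/def2-SVP in gas phase; every other level is a single point on those structures. What has to be known? How high is the barrier at that level, what do the other levels give on the same structures, and by how much does each differ from it?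

The level is B3LYP-D3(BJ)/def2-SVP in the gas phase and the energies are given in electronic energy, unless something else is named; a barrier is counted from the separated molecules. The calculation finds a barrier of 55.1 kcal/mol in electronic energy above the separated molecules at B3LYP-D3(BJ)/def2-SVP in the gas phase. What stands there once the dispersion term is absent? A single point on the same structures gives a barrier of 62.5 kcal/mol in electronic energy above the separated molecules at B3LYP/def2-SVP//B3LYP-D3(BJ)/def2-SVP in the gas phase. And with both functional and basis set changed? The third level comes to a barrier of 57.6 kcal/mol in electronic energy above the separated molecules at M06-2X/def2-TZVP//B3LYP-D3(BJ)/def2-SVP in the gas phase.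

A sceptic wants each difference stated against the level of the geometries, in the same order. For the dispersion term, at B3LYP-D3(BJ)/def2-SVP, in electronic energy, the D3(BJ) dispersion term lowers the barrier, counted from the separated molecules, by 7.3 kcal/mol. Then, for the third level, in electronic energy in the gas phase, the change from B3LYP-D3(BJ)/def2-SVP to M06-2X/def2-TZVP//B3LYP-D3(BJ)/def2-SVP raises the barrier, counted from the separated molecules, by 2.5 kcal/mol.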